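What did the forecaster have in hand? The two drawn structures, the list of bonds that change, the level and the medium. No geometry, no energy, no number of any kind. I keep that in mind while I go through it.

I read the structures myself. The reactant is `[H]/N=[C:2](\C)[C:5](=O)/[C:7](C)=[CH:1]\N`. The product is `[H]/N=[C:2](\C)[CH:1](N)[C:7](C)=[C:5]=O`. C2 carries the imine nitrogen and a methyl group. In the reactant C2 is bonded to the carbonyl carbon C5. In the product C2 is bonded to C1, the carbon that bears the amino group. So C5-C2 breaks. And C2-C1 forms. C7 sits between C5 and C1 and keeps its methyl group. C5-C7 rises to a double bond. C7-C1 drops to a single bond. The reacting atoms are C2, C5, C7 and C1, a ring of four atoms at the transition state.

Now the forecast. The forecaster pictured C2 bridging C5 and C1 in the four-membered arrangement. It reasoned that such a shift of a carbon group would be electronically disfavoured. It thought that the flat imine carbon could not easily turn over, so that its two partial bonds could not both be good at once. That should push the barrier up. The forecaster thought the amino group would help somewhat, and it thought the imine nitrogen could steady charge on the migrating carbon. It expected the barrier to stay below that of a purely hydrocarbon shift for that reason. The forecaster judged the product to be clearly less stable than the conjugated reactant. It concluded that the transition state should therefore be late. The new bond should then already be fairly short, and the old bond was expected to be considerably stretched, the longer of the two.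

I turn to the geometry at the saddle point. The calculation gives C2-C1 at 2.09 Å and C5-C2 at 1.95 Å at the transition state. For how much bonding is left I need a definition: charges are IAO charges and bond orders are Wiberg bond orders in the IAO basis, at B3LYP-D3(BJ)/def2-SVP on the data set's geometries. With that, the calculation gives C2-C1 with a bond order of 0.36 at the transition state and C5-C2 with a bond order of 0.43. The two flanking bonds come next, with C5-C7 with a bond order of 1.50 and C7-C1 with a bond order of 1.08. On how far each has come: C2-C1 has made 38% of its change in bond order, and C5-C2 has made 55% of its change in bond order. And for the pair: on average the two forming and breaking bonds stand at 47% of their change in bond order.

How high is it? I fix the convention before I look: what follows is electronic energy at B3LYP-D3/TZVP in the gas phase wherever nothing else is named, with each barrier counted from the reactant as the data set optimised it on its own. The energies are the RGD1 data set's own, at B3LYP-D3/TZVP; the set assigned the saddle point to this reaction with a trained classifier and reports no path followed from it at a DFT level; bond orders and charges are ours, at B3LYP-D3(BJ)/def2-SVP on the data set's geometries. The calculation gives a barrier of 66.7 kcal/mol in electronic energy at B3LYP-D3/TZVP in the gas phase (above the reactant as the data set optimised it on its own). Between the two sides it gives a reaction energy of 19.0 kcal/mol in electronic energy at B3LYP-D3/TZVP in the gas phase (between the molecules of the two sides, each as the data set optimised it on its own). For the way back it gives a reverse barrier of 47.6 kcal/mol in electronic energy at B3LYP-D3/TZVP in the gas phase (above the product as the data set optimised it on its own).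

Now guess by guess. On the height: the blind forecast of 48.0 kcal/mol for the barrier in electronic energy at B3LYP-D3/TZVP in the gas phase (above the reactant as the data set optimised it on its own) came out 18.7 kcal/mol too low. On the forming bond: the blind forecast of 1.98 Å for C2-C1 at the transition state came out 0.11 Å too short, which counts as a hit. On the breaking bond: the forecast of 2.25 Å for C5-C2 came out 0.30 Å too long. On where the saddle point lies: the blind forecast that the transition state would be late does not hold: the saddle point is central.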